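How high is the barrier of this step, and which of its several numbers should I quote?

Start with the drawing: `Cl/[CH:7]=[CH:8]/[CH:4]=[CH:1]/COC[CH:2]=[CH2:6]>>Cl[C@H:7]1[CH2:6][C@H:2]2COC[C@H:1]2[CH:4]=[CH:8]1`. The chlorine sits on C7, at one end of the chain of four carbons C7, C8, C4 and C1. C1 carries a methylene group, which leads through the ether oxygen and a second methylene group to C2. C2 is double-bonded to C6, a bare methylene end. Two bonds form, C1-C2 and C7-C6. C4-C8 rises to a double bond, while C1-C4, C8-C7 and C2-C6 each drop to a single bond. The product holds a six-membered ring fused to a five-membered ring that contains the oxygen.

The step drawn here, read from left to right, is an intramolecular Diels-Alder reaction.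

From the structures the forecaster reasoned that the chlorine would slightly deactivate the diene. It thought the terminal alkene would bring no activation of its own. The forecaster reasoned that the tether would compensate by holding the partners together. The forecaster expected a downhill step, since two pi bonds would become two sigma bonds and a new six-membered ring would form.

Now to your question. One frame stands behind what follows: the setting, unless another is named: electronic energy, ωB97M-V/def2-TZVP//B3LYP-D3(BJ)/def2-SVP, the gas phase, with a barrier measured from the reactant at its lowest located minimum. The calculation locates a saddle point with a cis ring fusion. That point gives a barrier of 25.2 kcal/mol above the reactant at its lowest located minimum, in electronic energy at ωB97M-V/def2-TZVP//B3LYP-D3(BJ)/def2-SVP in the gas phase. The blind forecast of 26.0 kcal/mol for the barrier in electronic energy above the reactant at its lowest located minimum at ωB97M-V/def2-TZVP//B3LYP-D3(BJ)/def2-SVP in the gas phase turned out 0.8 kcal/mol too high, which counts as a hit.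

The other numbers belong to the same saddle point, and each one counts a different kind of energy. Zero-point energy is the vibrational energy that a molecule keeps even in its lowest state. With that term included, the step has a barrier of 26.3 kcal/mol above the reactant at its lowest located minimum, in electronic energy with zero-point energy at ωB97M-V/def2-TZVP//B3LYP-D3(BJ)/def2-SVP in the gas phase. Enthalpy comes next, with a barrier of 24.8 kcal/mol above the reactant at its lowest located minimum, in enthalpy at ωB97M-V/def2-TZVP//B3LYP-D3(BJ)/def2-SVP in the gas phase. Free energy is the next kind, and the calculation assigns it a barrier of 29.5 kcal/mol above the reactant at its lowest located minimum, in free energy (harmonic, 1 atm) at ωB97M-V/def2-TZVP//B3LYP-D3(BJ)/def2-SVP in the gas phase. The low modes are a further choice, and their treatment gives a barrier of 28.4 kcal/mol above the reactant at its lowest located minimum, in free energy (low modes after Grimme, 1 atm) at ωB97M-V/def2-TZVP//B3LYP-D3(BJ)/def2-SVP in the gas phase. The standard state is the final choice, and the two treatments give a barrier of 29.5 kcal/mol above the reactant at its lowest located minimum, in free energy (harmonic, 1 M) at ωB97M-V/def2-TZVP//B3LYP-D3(BJ)/def2-SVP in the gas phase and a barrier of 28.4 kcal/mol above the reactant at its lowest located minimum, in free energy (low modes after Grimme, 1 M) at ωB97M-V/def2-TZVP//B3LYP-D3(BJ)/def2-SVP in the gas phase.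

Now the end of the path. The step has a reaction energy of -44.3 kcal/mol between the minima at the two ends of the path, in electronic energy at ωB97M-V/def2-TZVP//B3LYP-D3(BJ)/def2-SVP in the gas phase. It also has a reaction energy of -40.6 kcal/mol between the minima at the two ends of the path, in electronic energy at B3LYP-D3(BJ)/def2-SVP in the gas phase. The calculation ends with a reaction energy of -39.7 kcal/mol between the reactant and the product, each at its lowest located minimum, in electronic energy at ωB97M-V/def2-TZVP//B3LYP-D3(BJ)/def2-SVP in the gas phase. The blind forecast of -38.0 kcal/mol for the reaction energy in electronic energy between the reactant and the product, each at its lowest located minimum at ωB97M-V/def2-TZVP//B3LYP-D3(BJ)/def2-SVP in the gas phase turned out 1.7 kcal/mol too high, which counts as a hit.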